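The bonds to be made and broken stand in `Fc1ccccc1[C:7]#[N+:9][S-:5].C[C:1](C)=[CH2:4]>>C[C:1]1(C)[S:5][N:9]=[C:7](c2ccccc2F)[CH2:4]1`: C7-C4 and S5-C1 form, and no bond breaks outright. The step drawn here, read from left to right, is a 1,3-dipolar cycloaddition of a nitrile sulfide to an alkene.

What does the nitrile sulfide bring? The molecule `Fc1ccccc1[C:7]#[N+:9][S-:5]` holds a chain of three atoms: C7, N9 and S5. C7 and N9 share a triple bond. N9 carries the formal positive charge, and S5, bonded to N9 alone, carries the formal negative charge.

What sits at the ends of that chain? C7 bears a single substituent, a phenyl ring with a fluorine on the ring carbon next to the point of attachment. S5 bears nothing beyond its bond to N9.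

What does the alkene bring? The partner `[CH2:4]=[C:1](C)C` is isobutene, with its double bond between C1 and C4. C1 bears two methyl groups, and C4 is a methylene end with two hydrogens.

Which end meets which? The two ends of the alkene are unlike, and the drawing pairs them in one way: the methylene end C4 joins C7 of the chain, and C1, with its two methyl groups, joins S5.

What becomes of the multiple bonds? C7-N9 drops to a double bond, and C4-C1 drops to a single bond. The nitrogen-sulfur bond is single on both sides.

What is new in the product? The molecule `C[C:1]1(C)[CH2:4][C:7](c2ccccc2F)=[N:9][S:5]1` has a five-membered ring of C1, S5, N9, C7 and C4, and the formal charges are gone. C1 is now a quaternary carbon, and C4 is a ring methylene.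

Counted from the separated molecules: electronic energies, gas phase, geometries from B3LYP-D3(BJ)/def2-SVP throughout. The barrier of this step: 15.6 kcal/mol at B3LYP/def2-SVP; 6.7 kcal/mol at B3LYP-D3(BJ)/def2-SVP; the move, -8.9 kcal/mol. That move has a median of -9.6 kcal/mol in its class (453 steps computed alike) and runs from -11.5 kcal/mol to -7.5 kcal/mol in eight of ten: this step lies inside that span. Add the class's median to a barrier at B3LYP/def2-SVP: in eight of ten or more of these steps the sum lay within 2.1 kcal/mol of the barrier at B3LYP-D3(BJ)/def2-SVP; on a next step of the class allow for as much. On this step itself 15.6 kcal/mol with the median added gives 6.0 kcal/mol, 0.7 kcal/mol from the 6.7 kcal/mol at B3LYP-D3(BJ)/def2-SVP: within that allowance.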